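`Fc1cccc([C@:3]23O[C@H:1]([CH:9]=[CH:4]2)[C:6](C(F)(F)F)=[C:5]3C(F)(F)F)c1>>Fc1cccc(-[c:3]2o[cH:1][c:6](C(F)(F)F)[c:5]2C(F)(F)F)c1.[CH:4]#[CH:9]`

`CC[C@:3]12O[C@H:1]([CH:9]=[CH:4]1)[C:6](C(F)(F)F)=[C:5]2C(F)(F)F>>CC[c:3]1o[cH:1][c:6](C(F)(F)F)[c:5]1C(F)(F)F.[CH:4]#[CH:9]`

The two reactions shown share their class: either one, taken from left to right as drawn, is a retro-Diels-Alder loss of an alkyne from a 7-oxanorbornadiene to a furan.

One change separates the two: on C3, the 3-fluorophenyl member carries a 3-fluorophenyl ring and the ethyl member carries an ethyl group. Nothing else differs.

Left-hand side, for either member: one bridged bicyclic molecule. C3 and C1 are its bridgeheads. An oxygen bridges them, and two carbon bridges link them as well: C4 and C9, joined by a double bond, and C5 and C6, joined by a double bond, with a trifluoromethyl group on each of C5 and C6. Right-hand side: two molecules, a furan with C3, C5, C6, C1 and the oxygen in its five-membered ring, and the alkyne made of C4 and C9.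

Gone on the right are C3-C4 and C1-C9, the two bonds that break. No new bond joins atoms that were apart on the left. The remaining changes are in bond order as drawn: C3-C5 and C6-C1 each rise to a double bond, C5-C6 drops to a single bond, and C9-C4 rises to a triple bond.

The changed group stands directly on an atom whose bonds change, on both sides. On the left, C3 is one end of C3-C4. On the right, C3 is the furan carbon next to the oxygen and one end of the double bond C3-C5. In the 3-fluorophenyl member, a ring carbon is bonded to C3. The fluorine is further off, meta to that ring carbon. In the ethyl member, the methylene end is bonded to C3, and the methyl end lies one atom beyond it.

Reactants and products keep the structures optimised at B3LYP-D3(BJ)/def2-SVP, where their harmonic frequencies are computed as well; what is compared throughout is the reaction energy at B3LYP-D3(BJ)/def2-SVP in the gas phase; lower means more negative or less positive, and a lower member is named only where the two differ by more than 1.0 kcal/mol; a reaction energy is, for both members, the difference between the separate, relaxed molecules of the two sides, left-hand side subtracted from right-hand side; in the free energies the temperature is 298.15 K and each molecule is an ideal gas at 1 atm; two product molecules have more free motion than the one reactant had, and only the free energy counts that gain of entropy.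

For the reaction energy in electronic energy the calculation returns 12.1 kcal/mol for the 3-fluorophenyl member and 14.2 kcal/mol for the ethyl member: the 3-fluorophenyl member is lower in reaction energy by 2.1 kcal/mol.

Taken in free energy, the reaction energy is -2.0 kcal/mol in the 3-fluorophenyl member's case and -1.2 kcal/mol in the ethyl member's; with a difference of 0.8 kcal/mol no lower member is named.

Run the ethyl member's reaction forwards and the 3-fluorophenyl member's backwards, on paper: the energy of that exchange is the ethyl member's reaction energy less the 3-fluorophenyl member's.

The 3-fluorophenyl member's reaction energy shifts by -14.1 kcal/mol between electronic energy and free energy; the ethyl member's shifts by -15.4 kcal/mol: the difference goes from +2.1 kcal/mol to +0.8 kcal/mol, a change of 1.3 kcal/mol.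

Within the class (202 counted pairs from 157 reactions), a pair's difference changes by a median of 0.3 kcal/mol, against 15.3 kcal/mol for a reaction energy alone, both as sizes; in eight pairs out of ten the change is 1.3 kcal/mol or less; 108 pairs can be ranked in electronic energy, and in free energy the ranking is unchanged in 94, reversed in none and lost, as too close, in 14; that count includes this pair.

For one more pair from the class, the difference in electronic energy serves as the estimate in free energy, to within 1.3 kcal/mol eight times out of ten; of the 108 ranked pairs the ranking survives in 94; the 0.3 kcal/mol of a difference compares with 15.3 kcal/mol for a reaction energy on its own: at least double; the accuracy of the harmonic treatment is not what these counts test.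

This pair: a change of 1.3 kcal/mol in the difference, within the 1.3 kcal/mol that covers eight pairs in ten; and a ranking is possible in electronic energy (the 3-fluorophenyl member lower) but not in free energy.

How often such an estimate holds was counted on some computed cases of the class; for further cases it may hold less often.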